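`COc1ccc([CH:7]=[N+:3]=[N-:8])cc1.FC(F)(F)[C:1]#[CH:9]`

Let us put the bonds on the board. C7-C9 forms and N8-C1 forms; these are the two new bonds, and no bond of the drawn structures is broken outright. C9-C1 is drawn triple in the alkyne and drops to a double bond in the product. C7-N3 is drawn double in the diazo compound and drops to a single bond.

Now the molecules themselves. The diazo compound is `COc1ccc([CH:7]=[N+:3]=[N-:8])cc1`: C7 carries a hydrogen and the methoxyphenyl ring, N3 bears the formal positive charge, and the terminal N8 bears the formal negative one. The alkyne is `FC(F)(F)[C:1]#[CH:9]`: C1 carries the trifluoromethyl group and C9 carries the hydrogen. We join the carbon end C7 to C9 and the nitrogen end N8 to C1, and we get `COc1ccc([C@@H:7]2[N:3]=[N:8][C:1](C(F)(F)F)=[CH:9]2)cc1`, where the formal charges are gone and C7 has four different neighbours.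

At the saddle point the reacting atoms C7, N3, N8, C1 and C9 form a ring of five atoms. The saddle point and the minima on both sides of it were optimised at B3LYP-D3(BJ)/def2-SVP in the gas phase, and every other level we write down is a single point on those structures.

What do we want to know? How high is the barrier? How far does that number depend on the level whose name stands beside it? And what does the reaction energy look like across the same levels?

A word on bookkeeping: what follows is electronic energy at B3LYP-D3(BJ)/def2-SVP in the gas phase wherever nothing else is named, with each barrier counted from the separated molecules.

We start with the shifts, and we take the nearest name to begin with. According to the calculation, in electronic energy in the gas phase, the change from B3LYP-D3(BJ)/def2-SVP to B3LYP/def2-SVP//B3LYP-D3(BJ)/def2-SVP raises the barrier, counted from the separated molecules, by 6.2 kcal/mol. Next we go to another name with the triple-zeta basis set, and in electronic energy in the gas phase, the change from B3LYP-D3(BJ)/def2-SVP to PBE0-D3(BJ)/def2-TZVP//B3LYP-D3(BJ)/def2-SVP moves the barrier, counted from the separated molecules, by 0.8 kcal/mol, which counts as about the same. For the remaining level, in electronic energy in the gas phase, the change from B3LYP-D3(BJ)/def2-SVP to ωB97M-V/def2-TZVP//B3LYP-D3(BJ)/def2-SVP raises the barrier, counted from the separated molecules, by 2.8 kcal/mol.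

Now the barriers themselves, in that order. The geometry's own level yields a 7.3 kcal/mol barrier in electronic energy above the separated molecules at B3LYP-D3(BJ)/def2-SVP in the gas phase. The single point beside it has a 13.5 kcal/mol barrier in electronic energy above the separated molecules at B3LYP/def2-SVP//B3LYP-D3(BJ)/def2-SVP in the gas phase. Then we write an 8.0 kcal/mol barrier in electronic energy above the separated molecules at PBE0-D3(BJ)/def2-TZVP//B3LYP-D3(BJ)/def2-SVP in the gas phase. The list closes with a 10.1 kcal/mol barrier in electronic energy above the separated molecules at ωB97M-V/def2-TZVP//B3LYP-D3(BJ)/def2-SVP in the gas phase.

The reaction energies get their own corner of the board. We begin with a -54.1 kcal/mol reaction energy in electronic energy between the separate, relaxed molecules of the two sides at B3LYP-D3(BJ)/def2-SVP in the gas phase. Under it stands a -48.0 kcal/mol reaction energy in electronic energy between the separate, relaxed molecules of the two sides at B3LYP/def2-SVP//B3LYP-D3(BJ)/def2-SVP in the gas phase. The third entry is a -59.8 kcal/mol reaction energy in electronic energy between the separate, relaxed molecules of the two sides at PBE0-D3(BJ)/def2-TZVP//B3LYP-D3(BJ)/def2-SVP in the gas phase. The fourth entry is a -58.4 kcal/mol reaction energy in electronic energy between the separate, relaxed molecules of the two sides at ωB97M-V/def2-TZVP//B3LYP-D3(BJ)/def2-SVP in the gas phase.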